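Which bonds have to be made and broken in `C[N-:4][N+:6]#[C:8]C(F)(F)F.C[C:9]#[C:7]C=O>>C[n:4]1[n:6][c:8](C(F)(F)F)[c:9](C)[c:7]1C=O`?

As drawn, from left to right, this step is a 1,3-dipolar cycloaddition of a nitrile imine to an alkyne.

Two bonds form, C8-C9 and N4-C7, and no bond breaks. The remaining changes lie in bonds that stay in place: C8-N6 is drawn as a triple bond in `C[N-:4][N+:6]#[C:8]C(F)(F)F`, and C9-C7 is drawn as a triple bond in `CC#CC=O`. N6-N4 links the two nitrogens in the first molecule and links them still in the product.

What sits at the reacting atoms? In the first molecule, N4 carries a methyl group and a formal negative charge, N6 carries a formal positive charge, and C8, at the other end of the chain, carries a trifluoromethyl group. The second molecule is an alkyne with two different ends: C9 carries a methyl group and C7 carries an aldehyde group.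

Which end meets which? As drawn, the methylated nitrogen N4 bonds to C7, the alkyne carbon with the aldehyde group. The carbon with the trifluoromethyl group, C8, bonds to C9, the alkyne carbon with the methyl group.

What is new in the product? It is a neutral pyrazole, a ring of five atoms closed by the two new bonds, and the formal charges of N4 and N6 are gone. One way of drawing it has double bonds at C8-N6 and C9-C7. N6 is the one ring atom with no substituent.

The geometries come from B3LYP-D3(BJ)/def2-SVP; the barriers, electronic energies in the gas phase, count from the complex of the two partners. A complex of the two molecules lies 8.1 kcal/mol below them at B3LYP-D3(BJ)/def2-SVP, and the saddle point 1.5 kcal/mol below them: counted from the separated molecules the barrier would be negative, so the barriers here count from the complex. The depth of the complex is no sharp number here: in a double-zeta basis close partners borrow each other's basis functions, and that lowers both the complex and the transition state by a few kcal/mol against the separated molecules.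

From B3LYP-D3(BJ)/def2-SVP to ωB97M-V/def2-TZVP this step's barrier goes from 6.6 kcal/mol to 10.3 kcal/mol: by +3.7 kcal/mol. Its class, 153 steps computed alike, has a median of +1.8 kcal/mol for that change, with eight of ten from +0.7 kcal/mol to +2.9 kcal/mol: this step lies over the upper end of that span. For a next step of this class computed alike: add the class's median to the barrier at B3LYP-D3(BJ)/def2-SVP and allow for 1.1 kcal/mol: in eight of ten or more of these steps the sum lay that near the barrier at ωB97M-V/def2-TZVP. This step's own sum, 8.4 kcal/mol, misses its barrier at ωB97M-V/def2-TZVP by 1.9 kcal/mol: more than the allowance; without the median added the miss is 3.7 kcal/mol; this step is itself among the 153 steps counted.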